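`C=[CH:4][C:3](=O)[N:2]1[CH2:5][C@H:6]([c:9]2c(Cl)c(-c3ccc(Oc4cccc(Cl)c4)c(OC)c3)c3c(N)ncnn32)[CH2:1][CH2:7][CH2:8]1` Start at the chlorophenyl ring at the far end, cross the ether oxygen to the methoxy-bearing phenyl ring, and step onto the fused heteroaryl, which carries a chlorine and an amino group. Its carbon C9 bonds to C6 of the piperidine, whose nitrogen N2 holds the acryloyl group through the carbonyl carbon C3. The moving part runs C8-C7-C1-C6-C5-N2. The motion is a piperidine ring leaving its chair. The acryloyl group and the heteroaryl ride along on that ring. The origin of the energies and geometries is OrbMol v2, a neural network potential.

Working blind from the drawing, the forecaster first noted that the acryloyl group kept N2 nearly planar, which flattened the ring there and made the chair a little less stiff than in cyclohexane. The amide plane had to stay intact, though, so the forecaster had the ring pucker mainly through C7, C1 and C6. The large heteroaryl group, joined through C9, started in its best position and, the forecaster reasoned, could stay pseudo-equatorial in a twist-boat without a full axial penalty. Its bulk still promised some crowding with the hydrogens on C5 and C1 as the torsions about C6 changed, and the amide's strain against the hydrogens on C5 and C8 could go either way. From the parent carbocycle the forecaster took off a little for the flattened nitrogen, added a little for the substituent, and put the barrier just under that of the parent. The twist-boat was placed a little under its usual height above the chair, on the thought that the amide relieved some strain.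

Now the calculation. From the chair the ring goes over to a boat-like form. The potential approximates ωB97M-V with def2-TZVPD. In the chair, C9 on C6 is equatorial. The sum of the three bond angles at N2 reads 360° at the top, against about 360° in the chair and about 355° in the boat-like form. The tilt about C3-N2, counted from flat, is about 5° at the top. The measure is gas-phase electronic energy, from the starting minimum, if nothing else is said. Leaving the chair takes a 6.4 kcal/mol barrier in electronic energy. The path was followed from a single initial conformer. The guess for the barrier in electronic energy, 10.0 kcal/mol, was 3.6 kcal/mol too high. The step ends 1.9 kcal/mol above its start in electronic energy. For the end minus the start in electronic energy the forecast was 4.8 kcal/mol, 2.9 kcal/mol too high. The boat-like form is held by a barrier of 4.5 kcal/mol in electronic energy for the way back. The climb from the chair comes to a barrier of 7.1 kcal/mol in free energy at 298 K, low modes after Grimme. In free energy at 298 K the end lies at 3.0 kcal/mol against the start. The step stops short of the opposite chair, which was not computed.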